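Read from the structures of `C[N-:5][N+:9]#[C:2]C(F)(F)F.NC(=O)[CH:7]=[CH2:4]>>C[N:5]1[N:9]=[C:2](C(F)(F)F)[CH2:4][C@@H:7]1C(N)=O`, the groups at the reacting atoms are these: a trifluoromethyl group sits on C2, a methyl group on N5 and a primary amide group on C7, while C4 bears hydrogens alone and N9 bears no group at all. One partner, `C[N-:5][N+:9]#[C:2]C(F)(F)F`, is a chain of three reacting atoms, with a triple bond between C2 and N9 and a single bond between N9 and N5. N9 carries the formal positive charge and N5 the formal negative charge. The other partner, `[CH2:4]=[CH:7]C(N)=O`, has its double bond between C4 and C7. C4 is the terminal methylene end, and C7 is the inner alkene carbon, bonded to the carbonyl carbon of the amide and to one hydrogen.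

As drawn, from left to right, this step is a 1,3-dipolar cycloaddition of a nitrile imine to an alkene.

Two bonds form, C2-C4 and N5-C7. The terminal carbon C4 joins the carbon that bears the trifluoromethyl group, and C7, which bears the amide, joins the nitrogen that bears the methyl group. These two new bonds close the ring of `C[N:5]1[N:9]=[C:2](C(F)(F)F)[CH2:4][C@@H:7]1C(N)=O`, which runs from N5 through N9, C2, C4 and C7 back to N5. In this product a double bond joins C2 and N9, where the reactant has a triple bond, and C4-C7 drops to a single bond. N5 and N9 remain joined by a bond drawn single on both sides, and no bond is drawn as breaking. The formal charges of the reactant are gone from the drawn product. The methyl, trifluoromethyl and amide groups are drawn intact on both sides of the arrow. Read around the ring of the product, N5 carries the methyl group, N9 carries no group, C2 carries the trifluoromethyl group, C4 carries two hydrogens, and C7 carries one hydrogen and the amide. C7 is the one atom drawn with a defined configuration, a carbon with four different neighbours: N5, C4, the carbonyl carbon and hydrogen. At the saddle point the reacting atoms N5, N9, C2, C4 and C7 form a ring of five atoms, with the amide carbonyl group turned s-trans to the reacting C4-C7 double bond.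

Energies are electronic, at B3LYP-D3(BJ)/def2-SVP in the gas phase, counted from the complex of the two partners; how far a bond has come means the share made of its change in Wiberg bond order between the path's two ends. 7.3 kcal/mol is the barrier, -60.8 kcal/mol the reaction energy. The saddle point has C2-C4 at 2.34 Å (bond order 0.23) and N5-C7 at 2.54 Å (bond order 0.15). There the two forming bonds have come 19% of their way on the mean; in its class, 273 steps computed alike, the median is 23% and eight of ten lie between 19% and 26%: this step lies at the lower edge of that span, within a point of its end. Halved at the median of their reaction energies, -56.0 kcal/mol, these steps show a median of 22% at the saddle points of the more downhill half and of 25% in the other half: in this class the bonds have come less far at the saddle points of the more downhill steps; this step is of the more downhill half. Three classes, computed alike and ordered by their median reaction energies, each with that median and, behind it, the median of how far the bonds have come at its saddle points: this step's own class, 273 steps: -56.0 kcal/mol, 23%; 165 steps of the kind a hetero-Diels-Alder reaction of a heterodiene with an alkene: -29.0 kcal/mol, 35%; 45 steps of the kind a loss of dihydrogen from a cyclohexa-1,4-diene to an arene: -3.4 kcal/mol, 47%. Eight of ten or more of the steps of this step's class keep within 4 points of its median; allow for as much on a next step of the class; less far the more downhill that next step is.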